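`C[C:9](=[O:4])[C@H:2](c1ccncc1)[SiH3:7]>>C/[C:9]([O:4][SiH3:7])=[CH:2]/c1ccncc1`

`C[C:9](=[O:4])[C@H:2](C(F)(F)F)[SiH3:7]>>C/[C:9]([O:4][SiH3:7])=[CH:2]/C(F)(F)F`

Read from left to right, both reactions drawn here are of one class: each is a 1,3-shift of a silyl group from carbon to oxygen.

The 4-pyridyl member and the trifluoromethyl member share one core: a methyl ketone with C9 as its carbonyl carbon and O4 as its carbonyl oxygen. Next to C9 stands C2, a stereocentre that bears one hydrogen, a silyl group bonded through its silicon, Si7, and one other group. In both reactions Si7-O4 forms and Si7-C2 breaks, so the silyl group ends up on the oxygen. As drawn, C2-C9 rises to a double bond and C9-O4 drops to a single bond.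

The one change between the members is the other group on C2. In the 4-pyridyl member it is a six-membered ring with one nitrogen, joined to C2 through the ring carbon opposite that nitrogen. In the trifluoromethyl member it is a carbon carrying three fluorines. In each member this group is bonded directly to C2, the atom whose bond to Si7 breaks, and its own bonds are drawn alike on both sides. Each product is a silyl enol ether: C9 carries the methyl group and O4, which now holds Si7, and C2, joined to C9 by the double bond, keeps its hydrogen and its member's group.

One set of geometries, from B3LYP-D3(BJ)/def2-SVP, serves both levels; either member's barrier starts from the reactant at its lowest located minimum; the barriers are given in electronic energy, in the gas phase; no lower barrier is named where the two lie within 1.0 kcal/mol.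

For the 4-pyridyl member the barrier at M06-2X/def2-TZVP is 27.9 kcal/mol, for the trifluoromethyl member it is 29.9 kcal/mol: the 4-pyridyl member has the lower barrier, by 2.0 kcal/mol.

At ωB97M-V/def2-TZVP, the 4-pyridyl member has a barrier of 27.7 kcal/mol and the trifluoromethyl member one of 28.6 kcal/mol; the gap, 0.9 kcal/mol, is too close to call.

Going from M06-2X/def2-TZVP to ωB97M-V/def2-TZVP, the barrier of the 4-pyridyl member moves by -0.2 kcal/mol, that of the trifluoromethyl member by -1.3 kcal/mol; the gap between the two, counted as the trifluoromethyl member's barrier less the 4-pyridyl member's, changes from +2.0 kcal/mol to +0.9 kcal/mol, by 1.1 kcal/mol.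

Among 196 counted pairs that 185 reactions of the class form, barriers move by 0.6 kcal/mol in the median, gaps by 0.2 kcal/mol, each taken without its sign; in eight of ten pairs the gap moves by 0.5 kcal/mol at most; 126 of the pairs have a gap that is called at M06-2X/def2-TZVP: at ωB97M-V/def2-TZVP the order is kept in 118 of these, turned round in none and too close to call in 8; this pair is among those counted.

For a further pair of this class, the estimate of the gap at ωB97M-V/def2-TZVP is the gap at M06-2X/def2-TZVP, to within 0.5 kcal/mol in eight cases of ten; against a gap's 0.2 kcal/mol, a barrier's own median move is 0.6 kcal/mol: twice as much or more; these numbers are on the change of level alone, not on how true either level is.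

This pair's gap moves by 1.1 kcal/mol, beyond the allowance of 0.5 kcal/mol; the 4-pyridyl member has the lower barrier at M06-2X/def2-TZVP; at ωB97M-V/def2-TZVP the two are too close to call.

How often such an estimate holds was counted on some computed cases of the class; for further cases it may hold less often.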